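What can be read off the drawing before any number is asked for? The reactant is `C[CH:7](O)[N:9](N)[N:3]=[O:1]`. C7 carries a methyl group, a hydroxyl group and one hydrogen, and it is bonded to N9. N9 bears an amino group and the nitroso unit, in which N3 is doubly bonded to O1. The product is `C[CH:7](O)[O:1]/[N:3]=[N:9]/N`. There C7 keeps its methyl and hydroxyl groups and is bonded to O1.

Which bonds have to change? C7-N9 breaks and C7-O1 forms. Within the three-atom unit O1-N3 drops to a single bond, and N3-N9 rises to a double bond. C7, N9, N3 and O1 make up a ring of four atoms at the transition state.

What would one expect from this alone? The forecaster reasoned that the hydroxyl group on C7 could feed a lone pair into the emptying carbon orbital, so that the carbon should take on cation-like character as its bond to nitrogen stretches. It reasoned that the methyl group would add a further push. The forecaster pictured the remaining fragment as anion-like, with its negative charge expected to spread over N9, N3 and O1. From this ion-pair image the forecaster inferred that the breaking bond would be the further changed of the two, and that the new bond to oxygen would still be long. Both partial bonds were expected to be stretched, with the breaking one guessed to be the slightly longer. For the barrier, the forecaster thought that the four-membered arrangement should cost energy, and that the support from the hydroxyl group and the spread-out charge should pay some of it back.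

How long are the two partial bonds at the saddle point? The calculation gives lengths of 2.32 Å for C7-N9 and 2.41 Å for C7-O1 at the transition state. On the breaking bond: the forecast of 2.12 Å for C7-N9 was 0.20 Å too short. On the forming bond: the forecast of 2.05 Å for C7-O1 was 0.36 Å too short. The guess that the breaking bond would be the slightly longer does not hold: the forming bond is the longer of the two.

A distance alone does not say how much bonding remains, and a second kind of number is needed. A word on definitions: charges are IAO charges and bond orders are Wiberg bond orders in the IAO basis, at B3LYP-D3(BJ)/def2-SVP on the data set's geometries. The calculation gives a C7-N9 bond order of 0.24 at the transition state and a C7-O1 bond order of 0.26. What share of its own change does each value represent? On that question: C7-N9 stands at 74% of its change in bond order, and C7-O1 stands at 28% of its change in bond order. On the two changing bonds: the blind forecast that C7-N9 would be further along than C7-O1 at the transition state holds: at the transition state, C7-N9 is further along than C7-O1. Where does that place the saddle point between the two sides? In the calculation, the two forming and breaking bonds have made 51% of their change in bond order on average at the transition state, and the saddle point is central.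

Has the three-atom unit reorganised as well? The calculation gives an O1-N3 bond order of 1.38 at the transition state and an N3-N9 bond order of 1.57. Is there charge separation between the carbon and the atoms on either side of it? The calculation puts 0.21 e on C7, -0.42 e on O1 and -0.16 e on N9.

Only now the energies, and what must be known about them comes before any value. The convention: energies are given in electronic energy at B3LYP-D3/TZVP in the gas phase, unless something else is named, and a barrier is counted from the reactant as the data set optimised it on its own. Bond orders and charges are ours, at B3LYP-D3(BJ)/def2-SVP on the geometries of the RGD1 data set; the energies are that set's own, at B3LYP-D3/TZVP; the set assigned the saddle point to this reaction with a trained classifier, and it reports no path followed from it at a DFT level. The data set lists this step in the opposite direction: the side told here as the reactant is the one that it lists as the product, and the barrier told here is counted from the data set's own energies of the saddle point and of that side.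

How high is the climb? The calculation gives a barrier of 46.6 kcal/mol in electronic energy at B3LYP-D3/TZVP in the gas phase (above the reactant as the data set optimised it on its own). On the barrier: the blind forecast of 33.0 kcal/mol for the barrier in electronic energy at B3LYP-D3/TZVP in the gas phase (above the reactant as the data set optimised it on its own) was 13.6 kcal/mol too low. How do the two sides compare? The calculation gives a -0.3 kcal/mol reaction energy in electronic energy at B3LYP-D3/TZVP in the gas phase (between the molecules of the two sides, each as the data set optimised it on its own). What does the way back cost? The calculation gives a 46.9 kcal/mol reverse barrier in electronic energy at B3LYP-D3/TZVP in the gas phase (above the product as the data set optimised it on its own).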